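Start with what stands on the reacting atoms. In `C[CH:5]=[C:4]=O`, C5 carries a methyl group and one hydrogen and is doubly bonded to C4. C4 carries no hydrogen and has two double bonds, one to C5 and one to the oxygen without a label. In `FC[CH:3]=[O:6]`, C3 carries one hydrogen and a fluoromethyl group and is doubly bonded to O6. The fluorine stands on the carbon next to C3, and that carbon bears no label.

What do these two molecules make? The reaction as drawn is `C[CH:5]=[C:4]=O.FC[CH:3]=[O:6]>>C[C@H:5]1[C:4](=O)[O:6][C@H:3]1CF`. The product is a four-membered ring of three carbons and one oxygen. Going round it, the atoms run C5, C4, O6, C3 and back to C5. The methyl group stays on C5 and the fluoromethyl group stays on C3. The drawn product specifies the configuration at both C5 and C3.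

Which bonds have to change to get there? Two bonds form: C5-C3 and C4-O6. C5-C4 drops to a single bond, and C3-O6 drops to a single bond. Every atom of the two starting molecules ends up in the product. Of the four ring bonds, C5-C4 and C3-O6 come from the starting molecules, while C5-C3 and C4-O6 are new. The unlabelled oxygen stays doubly bonded to C4, outside the ring, and O6 is the ring oxygen on that same carbon, so the product is a beta-lactone.

How high is the saddle point between these structures?

No structure was relaxed in a solvent: each number there rests on single points at the gas-phase geometries and is set against the gas phase; energies are electronic, at B3LYP-D3(BJ)/def2-SVP, the barrier counted from the complex of the two partners; 0.5 kcal/mol or less counts as about the same. For this ring closure the calculation finds a barrier of 25.0 kcal/mol in the gas phase.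

With the conductor-like model, acetonitrile lowers the barrier by 0.3 kcal/mol; toluene lowers it by 0.2 kcal/mol: both count as about the same as in the gas phase. With SMD, acetonitrile lowers the barrier by 0.5 kcal/mol; toluene lowers it by 0.2 kcal/mol: both count as about the same as in the gas phase. For each solvent the two continuum models, the conductor-like one and SMD, give barriers within 0.5 kcal/mol of each other.

The charges are IAO charges. As drawn, the labelled atoms are C5 and C4 of the methylketene and C3 and O6 of the aldehyde; C5-C3 and C4-O6 form, and C5-C4 and C3-O6 each drop to a single bond. The labelled atoms bear about as much charge, whatever its sign, at the transition state as at the reactant end of the path. In every 100 steps computed alike whose labelled atoms bear about as much charge, signs aside, at the transition state, acetonitrile in the conductor-like model lowers the barrier in 51, raises it in 16 and leaves it about the same in 33: this step belongs to the 33 with about the same barrier; in SMD acetonitrile leaves this step's barrier about the same.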